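The forecaster in this case saw the two structures, the level, the medium and the bonds that change; it saw no number of the calculation, neither an energy nor a length nor a bond order. The reaction before it was this: `COC(=O)[N:5]=[N+:1]=[N-:3].c1cc(C[C:7]#[CH:2])co1>>COC(=O)[n:5]1[n:1][n:3][c:7](Cc2ccoc2)[cH:2]1`. The step drawn here, read from left to right, is a 1,3-dipolar cycloaddition of an azide to an alkyne. Partner A is `COC(=O)[N:5]=[N+:1]=[N-:3]`, which bears N1, N3 and N5, and partner B is `[CH:2]#[C:7]Cc1ccoc1`, which bears C2 and C7.

In partner A the chain of N5, N1 and N3 carries the methoxycarbonyl group on N5, and N3 is the free end of that chain. In partner B the triple bond joins C2 and C7; C2 is the terminal carbon and bears a hydrogen, and C7 bears the methylene link to the furan ring. Two bonds form, N5-C2 and N3-C7. The product as drawn holds a new five-membered ring of three nitrogens and two carbons, with the ester group on a ring nitrogen and the furylmethyl group on a ring carbon.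

The forecaster reasoned that the methoxycarbonyl group would withdraw electron density from partner A and lower its orbital energies. The forecaster judged partner B to be essentially neutral in electronic terms. The forecaster expected the low-lying empty orbital of partner A to govern the interaction. That should bring the barrier somewhat below that of a plain alkyl azide with a simple alkyne. For the geometry, the forecaster expected two unequal forming bonds. The forecaster mistook N3 for the more nucleophilic end of partner A, which in an azide is the substituted nitrogen, here N5, and reasoned that C7 would be the more electrophilic carbon of partner B. On that reasoning, N3-C7 should be the shorter bond at the transition state, and N5-C2 should be the longer one. The forecaster pictured both forming bonds as still clearly longer than their final values and the alkyne as only slightly bent. The forecaster concluded that the transition state would be central.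

The calculation now takes over from the drawings. What follows is electronic energy at ωB97M-V/def2-TZVP on geometries from B3LYP-D3(BJ)/def2-SVP in the gas phase, with each barrier counted from the separated molecules, wherever nothing else is named. The path runs in one stage. Taken from end to end, the step has a reaction energy of -68.5 kcal/mol in electronic energy between the separate, relaxed molecules of the two sides at ωB97M-V/def2-TZVP//B3LYP-D3(BJ)/def2-SVP in the gas phase. Between those ends stands the saddle point, with a 20.1 kcal/mol barrier in electronic energy above the separated molecules at ωB97M-V/def2-TZVP//B3LYP-D3(BJ)/def2-SVP in the gas phase. The blind forecast of 22.0 kcal/mol for the barrier in electronic energy above the separated molecules at ωB97M-V/def2-TZVP//B3LYP-D3(BJ)/def2-SVP in the gas phase proved 1.9 kcal/mol too high, which counts as a hit.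

The optimised saddle point also gives the distances across which the ring is closing. One of them is N5-C2 at 2.21 Å at the transition state. The forecast of 2.30 Å for N5-C2 proved 0.09 Å too long, which counts as a hit. On the opposite side of the closing ring, the computed structure has N3-C7 at 2.16 Å. The forecast of 2.15 Å for N3-C7 proved 0.01 Å too short, which counts as a hit. Both distances can be set beside the ring itself, which has N5-C2 at 1.37 Å at the product end of the path and N3-C7 at 1.38 Å.

Among the frontier orbitals of the two partners, the gap from the HOMO of partner B to the LUMO of partner A at B3LYP-D3(BJ)/def2-SVP, 4.9 eV, is smaller than the gap from the HOMO of partner A to the LUMO of partner B at B3LYP-D3(BJ)/def2-SVP, 8.2 eV. By bond order is meant the Wiberg bond order in the IAO basis, by charge the IAO charge, at B3LYP-D3(BJ)/def2-SVP. In those terms the saddle point has N5-C2 with a bond order of 0.26 at the transition state and N3-C7 with a bond order of 0.30. Within the two partners, the same structure carries N1-N3 with a bond order of 2.17 and C2-C7 with a bond order of 2.53. Partner A has taken up 0.08 e of charge at the transition state, and partner B has given up 0.08 e of charge at the transition state.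

How far toward the product do the new bonds stand? N5-C2 has covered 22% of the way to its product bond order at the transition state, and N3-C7 has covered 24% of the way to its product bond order. The two forming bonds have made 23% of their change in bond order on average. At the transition state, N3-C7 and N5-C2 are about equally far along, with a synchronicity of 0.96 at the transition state. The blind forecast that the transition state would be central does not hold: the saddle point is early.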